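The forecaster looked at the drawn structures: `c12c(cn(c1c([nH][cH:4][n:1]2)=O)C)-c1ccc(F)cc1.[Br:2][CH2:6]C=C>>O=c1c2n(C)cc(c2[n+:1]([CH2:6]C=C)[cH:4][nH]1)-c1ccc(cc1)F.[Br-:2]`. Its first thought was that the lone pair of N1 would attack C6 from the back while bromide left. The forecaster reasoned that a neutral ring would become a cation beside a bromide anion, and that this separation of charge would be costly. It reasoned that the transition state should come late, with much of the charge transfer to bromine achieved. The C6-Br2 bond was therefore expected to be strongly stretched beyond its normal length. The forecaster expected the forming N1-C6 bond to be fairly advanced, and it thought that this bond would remain clearly longer than a finished one.

The forecaster argued that several features should lower the barrier. The allyl group was thought to stabilise the trigonal carbon at the saddle point through overlap of its pi system with the breaking and forming bonds. The fused pyrrole ring should donate electron density into the pyrimidinone and make N1 reasonably nucleophilic. The large polarizable ring system and its strong dipole should stabilise the growing charge separation. Against this, the amide-like carbonyl group should withdraw density from the ring. The fluorophenyl group beside N1 should obstruct the approach of C6, though twisting of the aryl ring should relieve part of that cost. The forecaster judged that the separation of charge would remain the dominant cost.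

As drawn, the step is a halide displacement at carbon by a pyridine-type ring nitrogen. As drawn, N1-C6 forms and C6-Br2 breaks. The origin of both energies and geometries is the neural network potential OrbMol v2. Gas-phase electronic energy is meant, counted from the isolated molecules, if nothing else is said.

For the bond that breaks, the computation yields C6-Br2 of length 1.96 Å at the path's start. Next comes C6-Br2 measuring 2.61 Å at the saddle point. The guess of 2.45 Å for C6-Br2 ended up 0.16 Å too short. The bond that forms comes out with an N1-C6 distance of 1.47 Å in the path's last minimum and N1-C6 measuring 1.92 Å at the transition state. The guess of 2.05 Å for N1-C6 turned out 0.13 Å too long.

A second description of the same bonds uses their computed bond orders, and the charges and the Wiberg bond orders stem from GFN2-xTB. The calculation assigns an N1-C6 bond order of 0.38 at the saddle point and a C6-Br2 bond order of 0.42. Within the ring, the structure carries an N1-C4 bond order of 1.59.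

The remaining quantity is the height of the step, and the calculation arrives at a barrier of 28.1 kcal/mol. The blind forecast of 23.0 kcal/mol for the barrier proved 5.1 kcal/mol too low. A single initial conformer underlies the barrier. The potential was built to copy ωB97M-V with def2-TZVPD.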